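`C=C/[CH:6]=[N+:3](\C)[CH2-:5].CO[C:8]#[CH:4]>>C=C[C@@H:6]1[N:3](C)[CH2:5][C:8](OC)=[CH:4]1`

`C[N+:3](=[CH2:6])[CH2-:5].CO[C:8]#[CH:4]>>CO[C:8]1=[CH:4][CH2:6][N:3](C)[CH2:5]1`

Taken from left to right as drawn, the one reaction is a 1,3-dipolar cycloaddition of an azomethine ylide to an alkyne and so is the other.

The single change between the two structures stands on C6: the vinyl member has a vinyl group there, the hydrogen member a hydrogen atom. On the left-hand side of each reaction stand two molecules. One is the azomethine ylide, in which N3 carries a positive formal charge and a methyl group and is doubly bonded to C6 and singly bonded to C5, while C5 carries a negative formal charge. The other is the alkyne, with C4 as its terminal carbon and a methoxy group on C8. On the right-hand side stands one molecule with a ring of five atoms, N3, C5, C8, C4 and C6, and no formal charges. In both members C6-C4 and C5-C8 are new bonds, present on the right-hand side and absent on the left-hand side. No bond between two atoms is gone. C6-N3 drops to a single bond. C4-C8 is a triple bond on the left-hand side and a double bond on the right-hand side. The vinyl group is attached directly to C6 on both sides, an atom whose bonds change: on the left-hand side it sits on the doubly bonded carbon of the ylide, on the right-hand side on the ring carbon between N3 and C4.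

The structures of reactants and products were optimised once, at B3LYP-D3(BJ)/def2-SVP, and both levels use them; right-hand side less left-hand side, taken between the separate, relaxed molecules of the two sides: that is either member's reaction energy; the four reaction energies are electronic energies, computed for the gas phase; two reaction energies within 1.0 kcal/mol of each other are too close to call; otherwise the more negative one is named as the lower.

Taken at B3LYP/def2-SVP, the reaction energy is -81.7 kcal/mol in the vinyl member's case and -90.6 kcal/mol in the hydrogen member's, so that the hydrogen member lies 8.9 kcal/mol lower.

The vinyl member's reaction energy at B3LYP-D3(BJ)/def2-SVP amounts to -87.9 kcal/mol, the hydrogen member's to -95.9 kcal/mol: the hydrogen member is lower in reaction energy by 8.0 kcal/mol.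

Subtracting the vinyl member's reaction energy from the hydrogen member's gives the energy of a formal exchange: the hydrogen member's reaction forwards, the vinyl member's backwards.

From B3LYP/def2-SVP to B3LYP-D3(BJ)/def2-SVP, -6.2 kcal/mol is the shift of the vinyl member's reaction energy and -5.3 kcal/mol that of the hydrogen member's; with its sign, the difference is -8.9 kcal/mol before and -8.0 kcal/mol after the change, 0.9 kcal/mol apart.

Within the class (545 counted pairs from 374 reactions), the median shift of a reaction energy is 7.2 kcal/mol in size, the median change of a difference 0.6 kcal/mol; eight in ten differences change by 1.1 kcal/mol or less; 483 pairs can be ranked at B3LYP/def2-SVP, and at B3LYP-D3(BJ)/def2-SVP the ranking is unchanged in 462, reversed in none and lost, as too close, in 21; this pair is part of that count.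

For one more pair from the class, the difference at B3LYP/def2-SVP serves as the estimate at B3LYP-D3(BJ)/def2-SVP, to within 1.1 kcal/mol eight times out of ten; the lower member stays the lower in 462 of 483 pairs that can be ranked; single reaction energies are shifted at least twice as much, 7.2 kcal/mol against 0.6 kcal/mol in the median; what is measured is the change of level, not the error of either level.

Carried over unchanged, this pair's difference would be off by 0.9 kcal/mol, within the 1.1 kcal/mol allowed; the hydrogen member stays the lower member, at B3LYP/def2-SVP and at B3LYP-D3(BJ)/def2-SVP.

How often such an estimate holds was counted on some computed cases of the class; for further cases it may hold less often.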